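How close can somebody come to the calculation for this step, `Brc1ccc(/[CH:4]=[S+:1]/[O-:7])cc1.CS[CH:2]=[CH2:3]>>CS[C@H:2]1[C@@H:4](c2ccc(Br)cc2)[S:1][O:7][CH2:3]1`, with only the structures to go on?

The forecaster thought at once of the methylthio group on C2, which should stabilise any positive charge or radical character left on that carbon. Before we follow that thought, let us pin down what is drawn. As drawn, from left to right, this step is a 1,3-dipolar cycloaddition of a sulfine (a thiocarbonyl oxide) to an alkene. Partner A is `[O-:7]/[S+:1]=[CH:4]/c1ccc(Br)cc1`, which bears S1, C4 and O7, and partner B is `[CH2:3]=[CH:2]SC`, which bears C2 and C3. Read the drawing slowly: S1 links C4 and O7, C4 carries the bromophenyl ring, and C2 carries the methylthio group, while C3 is the unsubstituted end of the double bond. Two new bonds, C4-C2 and O7-C3, close a ring of five atoms.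

Now back to the reasoning. The forecaster reasoned that bonding at the remote carbon C3 should leave the developing deficit on C2, where the sulfur lone pair could hold it. It expected the negatively charged oxygen O7 to reach for C3. It reasoned that the aryl group on C4 would partly shield that carbon and make that end of the dipole less eager. The forecaster concluded that the carbon-oxygen bond should be noticeably shorter than the carbon-carbon bond at the transition state, and it guessed a figure for each length. The forecaster reasoned from an electron-rich alkene and a reactive dipole to a figure for the barrier. The forecaster judged that both forming bonds would stay long against their final lengths. It expected only mild distortion of the reactants, and it concluded that the transition state would be early.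

With all of that on the table, let us go to the calculation, one question at a time. It locates a saddle point with a single imaginary frequency of 460i cm-1, and the path runs in one stage.

Take the bond that joins the two carbons: the optimised structure has C4-C2 measuring 2.36 Å at the transition state. The forecast of 2.65 Å for C4-C2 is 0.29 Å longer than the calculated value. Now the oxygen end of the ring, where the same structure has O7-C3 measuring 1.97 Å. The forecast of 2.05 Å for O7-C3 is 0.08 Å longer than the calculated value and counts as a hit. For comparison, the closed ring has C4-C2 measuring 1.57 Å at the product end of the path and O7-C3 measuring 1.42 Å.

You will next want to know how much bonding those distances carry, and for that we need one convention. Charges are IAO charges and bond orders are Wiberg bond orders in the IAO basis, at B3LYP-D3(BJ)/def2-SVP. The two new bonds show C4-C2 with a bond order of 0.31 at the transition state and O7-C3 with a bond order of 0.43. Beside them stand three bonds already present in the partners: C4-S1 with a bond order of 1.24, C2-C3 with a bond order of 1.45 and O7-S1 with a bond order of 1.10. On progress, C4-C2 has made 32% of its change in bond order, and O7-C3 has made 44% of its change in bond order. Look also at the motion over the saddle point: C4-C2 makes up 44% of the stretching of the two forming bonds in the imaginary mode, and O7-C3 makes up 56% of the stretching of the two forming bonds in the imaginary mode. The structure has a synchronicity of 0.84 at the transition state. On average the two forming bonds stand at 38% of their change in bond order at the transition state. The blind forecast that the transition state would be early holds: the saddle point is early.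

The frontier orbitals of the two partners come next: the gap from the HOMO of partner B to the LUMO of partner A at B3LYP-D3(BJ)/def2-SVP, 3.0 eV, is smaller than the gap from the HOMO of partner A to the LUMO of partner B at B3LYP-D3(BJ)/def2-SVP, 6.4 eV. As for charge, partner B has given up 0.16 e of charge at the transition state, and partner A has taken up 0.16 e of charge at the transition state.

That leaves the energy, which we have kept for the end on purpose. Barriers are counted from the separated molecules; unless something else is named they are given in electronic energy, in the gas phase, at M06-2X/def2-TZVP//B3LYP-D3(BJ)/def2-SVP. Across the whole step the calculation has a -33.4 kcal/mol reaction energy in electronic energy between the separate, relaxed molecules of the two sides at M06-2X/def2-TZVP//B3LYP-D3(BJ)/def2-SVP in the gas phase. For the climb to the saddle point it gives a barrier of 17.2 kcal/mol in electronic energy above the separated molecules at M06-2X/def2-TZVP//B3LYP-D3(BJ)/def2-SVP in the gas phase. The blind forecast of 16.0 kcal/mol for the barrier in electronic energy above the separated molecules at M06-2X/def2-TZVP//B3LYP-D3(BJ)/def2-SVP in the gas phase lies 1.2 kcal/mol under the calculated value and counts as a hit.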